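Two drawings open this case: `C=[C:11]=[N+:8]([C-:7]=C)[CH2:1]N>>C=[C:11]([N:8]=[C:7]=C)[CH2:1]N` is the first reaction and `C[C@H]1[C@H:6](C)[NH+:9]1[O-:5]>>CC([CH2:6]C)[N:9]=[O:5]` is the second. In the first reaction four atoms carry labels. C1 is a methylene carbon, bonded on one side to an unlabelled amino group and on the other to N8. N8 is a nitrogen with a formal positive charge and three carbon neighbours: C1, C7 and C11. C7 bears the formal negative charge and is doubly bonded to an unlabelled methylene end. C11 carries two double bonds, one to N8 and one to a second methylene end, and that gives a cumulated unit running from the methylene through C11 to N8. Four atoms are named in the second reaction as well. C6 is a ring carbon that bears a methyl group and a hydrogen. N9 is the ring nitrogen, with a formal positive charge and four neighbours: C6, the other ring carbon, H9 and O5. H9 is the hydrogen on N9. O5 is an oxygen with a formal negative charge, bonded to N9 alone.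

Read as whole molecules, the two reactants are built differently. The reactant of the first reaction is an open chain: five carbons and two nitrogens, with the formal plus and minus on neighbouring atoms. Its amino group and both methylene ends lie outside the labelled set. The reactant of the second reaction holds a three-membered ring of two carbons and one nitrogen, and each ring carbon bears a methyl group and a hydrogen. Its heavy atoms are four carbons, one nitrogen and one oxygen, and its formal charges again stand on neighbouring atoms, nitrogen and oxygen. Both ring carbons are drawn with a defined configuration, and the product is drawn with none.

The two sides of the first arrow, `C=[C:11]=[N+:8]([C-:7]=C)[CH2:1]N` and `C=[C:11]([N:8]=[C:7]=C)[CH2:1]N`, show what changes. C1-C11 forms. C1-N8 breaks. The methylene carbon C1, with its amino group, has moved from the nitrogen to the neighbouring carbon. N8-C7 rises to a double bond, and C11-N8 drops to a single bond. In the product N8 has two neighbours, C7 and C11, and the formal plus and minus are gone. The cumulated unit has changed sides: it now runs from N8 through C7 to the methylene end of C7. C11 now holds three neighbours, C1, N8 and its methylene end, and stays doubly bonded to that end. New at the end are a carbon-carbon bond between C1 and C11 and a neutral molecule.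

The second arrow runs from `C[C@H]1[C@H:6](C)[NH+:9]1[O-:5]` to `CC([CH2:6]C)[N:9]=[O:5]`. C6-H9 forms. N9-H9 breaks, and C6-N9 breaks in the same step. H9 has moved from N9 to C6, and the ring is open. N9-O5 rises to a double bond, and the formal charges are gone. N9 and O5 now make up a nitroso group on the unlabelled former ring carbon, which keeps its methyl group and its hydrogen. C6 now bears two hydrogens, the former H9 among them, and its methyl group, and with them it has become part of an ethyl group on that same carbon. The product is an open chain of four carbons with the nitroso group on the second of them.

Side by side, the drawings share several features. In each reactant a nitrogen with a formal positive charge stands next to an atom with a formal negative charge, and each product is drawn with neither charge. In each reaction the nitrogen hands a group to a neighbouring carbon: a carbon group in the first reaction, a hydrogen in the second. Each nitrogen ends with two neighbours. The two part in other ways. The first reaction has no ring on either side of the arrow, and the second opens one. In the first reaction one bond forms and one breaks; in the second one forms and two break. At the saddle point of each reaction three of the four named atoms form a ring, and a bond that changes lies outside it. Hydrogen marks another line: H9 stands among the named atoms of the second reaction, and the four named atoms of the first reaction are all heavy atoms.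

One or more of the bonds that form or break in the second reaction end at a hydrogen atom, in the first reaction none does; both start from one molecule and end as one; the two are paired because their electronic barriers lie within 5.0 kcal/mol, their heavy atoms within three, they share no molecule and are not of one class.

All barriers here stand at ωB97M-V/def2-TZVP on geometries from B3LYP-D3(BJ)/def2-SVP in the gas phase; each barrier is counted from the minimum at the reactant end of the path. Zero-point and thermal terms come from a frequency calculation at B3LYP-D3(BJ)/def2-SVP, at 298.15 K. From electronic energy to free energy, the first reaction's barrier in kcal/mol reads 26.7 (electronic energy), 23.9 (zero-point energy added), 24.2 (enthalpy), 24.1 (free energy, harmonic, 1 atm), 23.7 (free energy, low modes after Grimme, 1 M). The second reaction's barrier in kcal/mol: electronic energy 25.3; with zero-point energy 21.2; enthalpy 21.5; free energy (harmonic, 1 atm) 20.7; free energy (low modes after Grimme, 1 M) 20.8.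

Across each arrow the named atoms stay in one molecule, with the amino group carried along in the first reaction and the two methyl groups carried along in the second. A move of the standard state from 1 atm to 1 M changes neither free-energy barrier: one species goes in and one saddle point comes out in each reaction. Apart from the standard state, the last step moves the first reaction's barrier by -0.4 and the second's by +0.1 kcal/mol: the low modes' treatment after Grimme.

The first reaction's barrier is the higher in both: by 1.4 kcal/mol in electronic energy and by 2.9 kcal/mol in free energy (low modes after Grimme, 1 M), a gap wider by 1.5 kcal/mol. Zero-point energy changes the first reaction's barrier less the second's by +1.3, the step to enthalpy by 0.0, the step to free energy by +0.7 and the last step by -0.5 kcal/mol: +1.5 kcal/mol in all, from +1.4 kcal/mol in electronic energy to +2.9 kcal/mol in free energy (low modes after Grimme, 1 M); a plus raises the first reaction's barrier against the second's. The largest of the four parts is that of zero-point energy; that step leads in 74 of every 100 pairs of this kind (a hydrogen at the changing bonds in one reaction alone; both from one molecule to one) drawn as this one is, computed alike, in which one step leads at all. With zero-point energy the second reaction's barrier changes by -4.1 and the first reaction's by -2.8 kcal/mol: the lower step, by 1.3 kcal/mol, is the second reaction's.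

In the second reaction as drawn, N9-H9 breaks on the ring nitrogen, the atom that also bears O5. The first reaction has eight modes above 2,500 cm-1 in the reactant and eight at the saddle point; the second has nine and eight; in both the first count equals the number of bonds to hydrogen atoms; in the second reaction one bond to hydrogen breaks, N9-H9, and one such mode is missing at the saddle point; in the first reaction none breaks and none is missing.

Counted off the drawings, the hydrogens of the first reactant sit on the methylene groups and the amino group, and those of the second reactant on the two methyl groups, the two ring carbons and the ring nitrogen. Of the two zero-point steps the modes above 2,500 cm-1 give +0.3 in the first reaction and -4.8 kcal/mol in the second, 5.1 kcal/mol apart, the lower in the second reaction; all other modes together give -3.1 in the first and +0.7 kcal/mol in the second.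

Across the two drawings, H9 passes from N9 to C6 in the second reaction. In this pair, as in 79 of 100 of its kind, the lower zero-point step is that of the reaction with a hydrogen among the atoms whose bonds form or break; here every pair of the kind is counted, whichever step leads, and only the two zero-point steps are compared. The modes above 2,500 cm-1 are the stretches of the bonds to hydrogen; in the second reaction the hydrogen whose bond breaks has no such stretch at the saddle point, and that stretch's zero-point energy comes off the barrier; of the 5.1 kcal/mol that the modes above 2,500 cm-1 put between the two zero-point steps, all other modes together take back 3.8 kcal/mol.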